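`CC(C)C/[C:4](=[CH:6]/[C:1](C)=[O:3])[CH3:5]`

A: Look at C4 first. It carries an isobutyl group and the methyl carbon C5, and a double bond joins it to C6. C6 has one hydrogen and is joined to the carbonyl carbon C1. C1 bears a methyl group and the oxygen O3.

B: And the step as drawn?

A: It is `CC(C)C/[C:4](=[CH:6]/[C:1](C)=[O:3])[CH3:5]>>CC(C)C[C:4](/[CH:6]=[C:1](/C)[OH:3])=[CH2:5]`.

B: Which bonds change in the drawing?

A: H5 leaves C5 for O3, so H5-O3 forms and H5-C5 breaks. C5-C4 rises to a double bond, and so does C6-C1. C4-C6 drops to a single bond, and so does C1-O3.

A: As drawn, from left to right, this step is a [1,5] sigmatropic shift of hydrogen from a methyl group, cis to the carbonyl group, to the oxygen of an enone or enal, giving a dienol.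

B: What would one expect from the structures alone?

A: The forecaster reasoned that H5 would move through a single cyclic transition state. It thought that H5-C5 and H5-O3 would change in the same movement, with neither bond clearly leading.

B: And the height of the barrier?

A: The forecaster argued that a carbon-hydrogen bond of a methyl group would have to be broken, and mistakenly took that group to be unactivated, though C5 is allylic. It thought that the conjugation would give some relief. The forecaster expected the dienol to be less stable than the conjugated ketone. It reasoned that this would push the barrier up and move the transition state toward the product side.

B: So what did that forecast come to?

A: The forecaster concluded that the barrier would be high, the transition state late and the path single-stage.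

B: Then let us turn to the calculation. What are the terms?

A: Set them first: the level is B3LYP-D3(BJ)/def2-SVP in the gas phase, the energies are given in electronic energy and a barrier is counted from the minimum at the reactant end of the path, unless something else is named. By bond order is meant the Wiberg bond order in the IAO basis, by charge the IAO charge.

B: Where on the way does the transition state lie?

A: The transition state comes at 43% of the stretch of the path in which the bonds change.

B: How high is it?

A: The climb comes to a barrier of 30.1 kcal/mol in electronic energy above the minimum at the reactant end of the path at ωB97M-V/def2-TZVP//B3LYP-D3(BJ)/def2-SVP in the gas phase. On the path's own level, the calculation shows a barrier of 27.5 kcal/mol in electronic energy above the minimum at the reactant end of the path at B3LYP-D3(BJ)/def2-SVP in the gas phase. The blind forecast of 33.0 kcal/mol for the barrier in electronic energy above the minimum at the reactant end of the path at B3LYP-D3(BJ)/def2-SVP in the gas phase proved 5.5 kcal/mol too high.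

B: And its position?

A: Concerning position, the blind forecast that the transition state would be late does not hold: judged by how far the bond changes have come at the transition state, 54% on average (under 40% early, over 60% late), the transition state is central; the per cent of the stretch says where it lies on the way, which is another measure. For the shape of the path, the blind forecast that the path would run in one stage holds: the path runs in one stage.

B: Which moves first, H5-C5 or H5-O3?

A: H5-C5 has made half of its change by 40% of the stretch of the path in which the bonds change, and H5-O3 has made half of its change by 42% of that stretch. H5-C5 and H5-O3 are about equally far along at the transition state. The blind forecast that the two bonds would change together along the path is left without a verdict here.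

B: Past the saddle point, where do H5-O3 and H5-C5 stand?

A: At 49% of the stretch of the path in which the bonds change, the electronic energy at B3LYP-D3(BJ)/def2-SVP in the gas phase is 26.3 kcal/mol above the minimum at the reactant end of the path, with H5-O3 at 1.14 Å (bond order 0.54), H5-C5 at 1.49 Å (0.31).

B: And further along, for the same two bonds?

A: At 97% of that stretch the energy is 16.1 kcal/mol, with H5-O3 at 0.98 Å (bond order 0.76), H5-C5 at 1.88 Å (0.07). From the point at 97% of that stretch the energy has 3.6 kcal/mol yet to fall to the minimum at the product end of the path. The calculation gives a reaction energy of 12.5 kcal/mol in electronic energy between the minima at the two ends of the path at B3LYP-D3(BJ)/def2-SVP in the gas phase.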